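`C=[C:4]([O:2]N)[N:9](C)[CH2:1]C`

One change only: the group on N9. In the methyl member, `C=[C:4]([O:2]N)[N:9](C)[CH2:1]C`, N9 carries a methyl group; in the hydrogen member, `C=[C:4]([O:2]N)[NH:9][CH2:1]C`, it carries a hydrogen. Everything else in the two drawings is identical.

Where does the change sit? Directly on a reacting atom. In the reactant N9 is bonded to the ethyl carbon C1 and to C4, and C4 holds O2. In the products C1 is bonded to O2, giving `C[CH2:1][O:2]N` in both members, and the other fragment is `C=[C:4]=[N:9]C` or `C=[C:4]=[NH:9]`. Reading the drawings: C1-O2 forms, C1-N9 breaks, C4-O2 breaks, and N9-C4 rises to a double bond. The four reacting atoms C1, O2, C4 and N9 make a four-membered ring at the saddle point.

Questions to keep open. How high is the barrier for each member? Which of the changing bonds has come further at each saddle point? What charge does N9 carry there?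

Convention for the energies: barriers are counted from the reactant as the data set optimised it on its own; unless something else is named they are given in electronic energy, in the gas phase, at B3LYP-D3/TZVP. The energies are the RGD1 data set's own, at B3LYP-D3/TZVP; the set assigned each saddle point to its reaction with a trained classifier and reports no path followed from any of them at a DFT level; bond orders and charges are ours, at B3LYP-D3(BJ)/def2-SVP on the data set's geometries.

For the barriers the calculation gives this result: from the hydrogen member to the methyl member the barrier in electronic energy at B3LYP-D3/TZVP in the gas phase (above the reactant as the data set optimised it on its own) goes down by 2.8 kcal/mol, from 80.1 kcal/mol to 77.3 kcal/mol.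

Now the two saddle points, noting that the bond orders are of Wiberg's kind, in the IAO basis and the charges are IAO charges, at B3LYP-D3(BJ)/def2-SVP on the data set's geometries. The varied group stands on N9. The bond to ask about next is C1-N9. For the methyl case the calculation finds that at the transition state of the methyl member, C1-O2 is less advanced than C1-N9, and C1-N9 is further along than C4-O2 at the transition state of the methyl member. For the other case it finds that C1-N9 is further along than C1-O2 at the transition state of the hydrogen member, and at the transition state of the hydrogen member, C1-N9 is further along than C4-O2.

Setting both side by side, the calculation finds that the two members are about the same in the share of its change in bond order that C1-O2 has made, the share of its change in bond order that C1-N9 has made, the share of its change in bond order that C4-O2 has made, the charge on C1, the charge on C4 and the charge on O2, all at the transition state. On position, the transition state is central in both members.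

That leaves N9 itself, where the calculation finds that the charge on N9 at the transition state of the methyl member, -0.40 e, is more positive than that at the transition state of the hydrogen member, -0.57 e.

Finally the product side, where the calculation finds that the reaction energy in electronic energy at B3LYP-D3/TZVP in the gas phase (between the molecules of the two sides, each as the data set optimised it on its own) for the hydrogen member, 24.7 kcal/mol, is higher than that for the methyl member, 22.2 kcal/mol.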